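At the reactant end of the path stand two molecules, and every bond in them is still the bond drawn on the left. One is `CC[C:2]#[N+:4][S-:3]`: an ethyl group sits on C2, C2 is joined to N4 by a triple bond, and N4 carries S3 at the end of the chain. As drawn, N4 has a plus sign and S3 a minus sign. The other is `C[CH:6]=[O:7]`: C6 holds a methyl group and a hydrogen, and it is double-bonded to O7. The whole change is `CC[C:2]#[N+:4][S-:3].C[CH:6]=[O:7]>>CC[C:2]1=[N:4][S:3][C@H:6](C)[O:7]1`. As drawn, from left to right, this step is a 1,3-dipolar cycloaddition of a nitrile sulfide to a carbonyl group.

Now compare the right side with the left. The product `CC[C:2]1=[N:4][S:3][C@H:6](C)[O:7]1` carries a five-membered ring with sulfur, nitrogen and oxygen in it, and the drawn plus and minus signs are gone. Two bonds form, C2-O7 and S3-C6. O7-C6 drops to a single bond. C2-N4 is drawn triple on the left and double on the right. The chain is closed at both ends, then: C2 takes the oxygen of the carbonyl group and S3 takes its carbon. The ethyl group stays on C2 and the methyl group stays on C6. What I want from the calculation, as someone who makes molecules, is the height of the climb and the state of the two new bonds on the way.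

The path runs in one stage. Unless the sentence names something else, read every energy as electronic energy at B3LYP-D3(BJ)/def2-SVP in the gas phase and every barrier as measured from the complex of the two partners. For the bonds, by bond order is meant the Wiberg bond order in the IAO basis.

Keep an eye on C2-O7 and S3-C6 on the way up. 24% of the way along the stretch of the path in which the bonds change, the electronic energy at B3LYP-D3(BJ)/def2-SVP in the gas phase lies 6.6 kcal/mol above the complex of the two partners; C2-O7 measures 2.30 Å (bond order 0.08), S3-C6 measures 2.73 Å (0.18).

Where does the transition state lie? 49% of the stretch of the path in which the bonds change lies before the transition state.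

How high is the climb to it? The calculation gives a barrier of 10.9 kcal/mol at B3LYP-D3(BJ)/def2-SVP in the gas phase, in electronic energy, above the complex of the two partners, and beside it stands a barrier of 11.6 kcal/mol at ωB97M-V/def2-TZVP//B3LYP-D3(BJ)/def2-SVP in the gas phase, in electronic energy, above the complex of the two partners.

Back to the two contacts, C2-O7 and S3-C6, at the top of the climb. 51% of the way along the stretch of the path in which the bonds change, the electronic energy at B3LYP-D3(BJ)/def2-SVP in the gas phase lies 10.9 kcal/mol above the complex of the two partners; C2-O7 measures 1.95 Å (bond order 0.31), S3-C6 measures 2.51 Å (0.40). The point at 51% of that stretch is not the path's end: its energy stands 34.8 kcal/mol above the minimum at the product end of the path. The step as a whole comes out with a reaction energy of -23.9 kcal/mol at B3LYP-D3(BJ)/def2-SVP in the gas phase, in electronic energy, between the minima at the two ends of the path.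

How far have the bond changes come at the transition state? Judged by how far the bond changes have come at the transition state, 34% on average (under 40% early, over 60% late), the transition state is early; the per cent of the stretch says where it lies on the way, which is another measure.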